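Start with what sits at the reacting atoms in `C/[N+:5]([CH2-:3])=[CH:9]/C#N.COC[C:2]#[CH:6]>>COC[C:2]1=[CH:6][C@@H:9](C#N)[N:5](C)[CH2:3]1`: a cyano group on C9, a methyl group on N5, a methoxymethyl group on C2, and a lone hydrogen on C6. The step drawn here, read from left to right, is a 1,3-dipolar cycloaddition of an azomethine ylide to an alkyne.

Note to self, the ylide first. In `C/[N+:5]([CH2-:3])=[CH:9]/C#N` the reacting unit is the three-atom chain C3, N5, C9. C3 is a methylene end with two hydrogens and the formal minus charge. N5 is the middle atom: it holds the formal plus charge and its methyl group, with a single bond to C3 and a double bond to C9. C9 is the other end of the chain and bears one hydrogen and the cyano group.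

Now the alkyne, `COC[C:2]#[CH:6]`. It is a terminal alkyne: C6 is the end carbon with its hydrogen and C2 is the inner carbon. The substituent on C2 runs through a methylene group to an ether oxygen that carries a methyl group. So the ylide brings three reacting atoms and the alkyne brings two.

Two new bonds form. C9-C6 joins the cyano-bearing end of the ylide to the terminal alkyne carbon. C3-C2 joins the methylene end to the alkyne carbon with the methoxymethyl group. C6-C2 drops to a double bond, and N5-C9 drops to a single bond.

The product, `COC[C:2]1=[CH:6][C@@H:9](C#N)[N:5](C)[CH2:3]1`, has a new five-membered ring of N5, C3, C2, C6 and C9, with its one double bond at C6-C2. It has no formal charges, and C9 is now a stereocentre bearing hydrogen and the cyano group.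

Electronic energies in the gas phase, barriers from the complex of the two partners; both levels on geometries from B3LYP-D3(BJ)/def2-SVP. The two molecules first bind to a complex that lies 5.4 kcal/mol below them at B3LYP-D3(BJ)/def2-SVP; from the separated molecules the saddle point stands at 0.0 kcal/mol: the barriers here count from the complex, where the climb starts. The depth of the complex is no sharp number here: in a double-zeta basis close partners borrow each other's basis functions, and that lowers both the complex and the transition state by a few kcal/mol against the separated molecules. This step's barrier is 5.4 kcal/mol at B3LYP-D3(BJ)/def2-SVP and 6.7 kcal/mol at ωB97M-V/def2-TZVP: it moves by +1.3 kcal/mol. Eight of ten of the 137 steps of its class computed alike show a move between 0.0 kcal/mol and +1.7 kcal/mol, with a median of +1.1 kcal/mol: this step lies inside that span. The barrier at B3LYP-D3(BJ)/def2-SVP with the class's median added came within 1.1 kcal/mol of the barrier at ωB97M-V/def2-TZVP in eight of ten or more of these steps: allow for as much on a next step of the class. This step's own sum, 6.5 kcal/mol, misses its barrier at ωB97M-V/def2-TZVP by 0.2 kcal/mol: within the allowance; taken as it is, the barrier at B3LYP-D3(BJ)/def2-SVP misses that at ωB97M-V/def2-TZVP by 1.3 kcal/mol; this step is one of the 137 steps counted.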